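Two carbonyl groups flank the reacting carbon of the diazo compound in `COC(=O)[C:2](C(C)=O)=[N+:9]=[N-:8].FC(F)(F)[C:3]#[CH:5]>>COC(=O)[C@@:2]1(C(C)=O)[N:9]=[N:8][C:3](C(F)(F)F)=[CH:5]1`. C2 bears a methyl ester on one side and an acetyl group on the other, and it carries no hydrogen. Beyond it runs the chain to N9 and N8, drawn with a formal positive charge on N9 and a formal negative charge on N8. The second partner, `[CH:5]#[C:3]C(F)(F)F`, is an alkyne with two different ends: C3 bears the trifluoromethyl group and C5 bears a hydrogen.

The product as drawn shows which ends meet. C5, the carbon with the hydrogen, is joined to C2, and C3, the carbon with the trifluoromethyl group, is joined to N8. Read around the drawn product, the atoms C2, N9, N8, C3 and C5 make a five-membered ring. The diazo compound supplies a chain of three of these atoms and the alkyne supplies the other two. The formal charges of the diazo unit are absent from this product: N9 and N8 are neutral and joined by a double bond, and C3 and C5 are joined by a double bond as well. C2 now has four single bonds, to the ester carbon, the acetyl carbon, N9 and C5. The ester, acetyl and trifluoromethyl groups come through unchanged, each on the atom that carried it in the reactant. Both new bonds form in the same step, and at its transition state the reacting atoms form a ring of five atoms. How high does this saddle point stand?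

Energies are electronic, at B3LYP-D3(BJ)/def2-SVP; the barrier is counted from the complex of the two partners; each number in a solvent rests on single points at the gas-phase geometries and is set against the gas phase; 0.5 kcal/mol or less counts as about the same. For this saddle point the calculation finds a barrier of 21.3 kcal/mol in the gas phase. For acetonitrile, the conductor-like model raises the barrier by 0.2 kcal/mol; SMD lowers it by 0.4 kcal/mol: both count as about the same as in the gas phase. For toluene, the conductor-like model raises the barrier by 0.1 kcal/mol; SMD lowers it by 0.4 kcal/mol: both count as about the same as in the gas phase. Between the two solvents in the conductor-like model the barrier differs by 0.1 kcal/mol, which counts as about the same. The charges are IAO charges. The labelled atoms are C2, the carbon bearing the ester and acetyl groups, N9 and N8 of the diazo unit, and C3 and C5 of the alkyne; at them C2-C5 and N8-C3 form, C2-N9 drops to a single bond, C5-C3 drops to a double bond, and N9-N8 is drawn as a double bond on both sides. At the transition state the labelled atoms bear 0.16 e less charge, signs aside, than at the reactant end of the path. In every 100 steps computed alike whose labelled atoms bear over 0.10 e less charge, signs aside, at the transition state, acetonitrile in the conductor-like model lowers the barrier in 31, raises it in 34 and leaves it about the same in 35: this step belongs to the 35 with about the same barrier; in SMD acetonitrile leaves this step's barrier about the same.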